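What sits on the reacting atoms of these two molecules? You are given this reaction: `O=[C:6]=[CH:5]F.O=[C:7]=[CH:9]C(F)(F)F>>O=[C:6]1[C@H:5](F)[C:7](=O)[C@@H:9]1C(F)(F)F`. As drawn, from left to right, this step is a [2+2] cycloaddition of two ketenes to a cyclobutane-1,3-dione. Take the fluoroketene: C5 carries one fluorine and one hydrogen, and it is double-bonded to C6, the central ketene carbon, which bears an oxygen. Now take the trifluoromethylketene: C9 carries one hydrogen and the trifluoromethyl group, and it is double-bonded to C7, again a central ketene carbon bearing an oxygen. Which atoms join? You pair the central carbon of each ketene with the substituted end of the other: C5-C7 forms, and C6-C9 forms. What becomes of the old carbon-carbon double bonds? C5-C6 drops to a single bond, and C9-C7 drops to a single bond. The product is a four-membered carbon ring with the sequence C6, C5, C7, C9, in which C6 and C7 are ketone carbons. C5 and C9 are drawn with defined stereochemistry. Every barrier here is an electronic energy at B3LYP-D3(BJ)/def2-SVP; the zero of every barrier is the separated molecules; the structures are the gas-phase ones throughout, and a solvent model is laid on them in single-point calculations. This step's barrier stands at 9.9 kcal/mol in the gas phase and at 3.5 kcal/mol in a conductor-like polarizable continuum model of acetonitrile, a shift of -6.4 kcal/mol with the change of medium. Across the 45 steps counted in this class, the median of the shifts is -4.7 kcal/mol, and -6.5 kcal/mol to -3.3 kcal/mol is the span of eight in ten; this step, itself not counted, lies within that span. With a further step of the class in view, the class's rule gives that step's barrier in the conductor-like model of acetonitrile as the one in the gas phase less 4.7 kcal/mol; the margin that goes with the estimate is 1.8 kcal/mol, the span's greatest distance from the median; the margin is as wide as the shift scatters in the class and says nothing of a model's accuracy. For the step at hand, 9.9 kcal/mol less 4.7 kcal/mol gives 5.2 kcal/mol, and the calculation in the conductor-like model of acetonitrile has 3.5 kcal/mol; the gap, 1.7 kcal/mol, lies inside the margin; without the 4.7 kcal/mol of the rule the gap is 6.4 kcal/mol.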